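Let us put the step on the board: `C[S@@+]([O-])c1cc(C(=O)Nc2ccc(Oc3ccc(Cl)cc3)c(Cl)c2)c(OC[CH:8]=[CH2:1])[c:6]c1>>C[S@@+]([O-])c1cc(C(=O)Nc2ccc(Oc3ccc(Cl)cc3)c(Cl)c2)c2[c:6](c1)[C@H:8]([CH2:1])CO2`. C6 is a ring carbon with an unpaired electron. Its ring neighbour carries the ether oxygen of the allyl group, and the next ring carbon along carries the amide group. C8 is the inner alkene carbon of the allyl chain, and C1 is its terminal methylene. As drawn, C8-C6 forms and C1-C8 becomes a single bond. In the product C1 carries the unpaired electron.

The change drawn is a closure of a five-membered ring by an aryl radical at an allyl group.

What should we anticipate from the structures alone? The forecaster reasoned that an aryl radical would be very reactive. The forecaster argued that the step would trade a weak alkene pi bond for a strong sigma bond. The transition state should be early, and the intrinsic barrier should be small. The forecaster judged that the sulfinyl and amide groups would have only a minor effect. Freezing the rotations of the chain should add a small entropic penalty to the free energy barrier. An early transition state should also have a long forming bond.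

Now to the calculation. One note for the board: energies are gas-phase free energy (low modes after Grimme, 1 atm and 298 K), counted from the starting minimum. The neural network potential OrbMol v2 supplied both energies and geometries.

The computed geometry shows C8-C6 at 2.34 Å in the transition structure, beside C1-C8 measuring 1.34 Å in the transition state. The guess of 2.30 Å for C8-C6 ended up 0.04 Å too short. For comparison we add a C1-C8 distance of 1.32 Å at the path's start. The other side of the board carries C1-C8 measuring 1.48 Å in the path's last minimum and a C8-C6 distance of 1.52 Å at the path's end.

How high is the climb? The calculation comes out with a 2.6 kcal/mol barrier. The blind guess of 6.5 kcal/mol for the barrier ended up 3.9 kcal/mol too high. And the balance of the whole step? We write down a reaction energy that comes to -34.3 kcal/mol from the first minimum to the last. The path was traced from a single initial conformer. The potential was built to copy ωB97M-V/def2-TZVPD.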